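Student: Could you walk me through what happens in this reaction, from one end to the other?

Tutor: Gladly. We start from the drawing: `Cl[C:8]#[N+:4][N-:5]c1ccccc1.CC[C:1]#[CH:6]>>CC[c:1]1[n:5](-c2ccccc2)[n:4][c:8](Cl)[cH:6]1`. Take the left-hand molecule, `Cl[C:8]#[N+:4][N-:5]c1ccccc1`. C8 carries the chlorine atom and is joined by a triple bond to N4, which bears the formal positive charge. N4 is joined to N5, which bears the formal negative charge and carries the phenyl ring. So the chain of reacting atoms runs C8, N4, N5, with chlorine at one end and phenyl at the other. The partner is `CC[C:1]#[CH:6]`. Its triple bond joins C1, which carries the ethyl group, to C6, which carries a single hydrogen.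

On the right stands `CC[c:1]1[n:5](-c2ccccc2)[n:4][c:8](Cl)[cH:6]1`. It holds a ring of five atoms, with a phenyl ring attached to one of the ring nitrogens. In that product, chlorine stays on C8, the ethyl group stays on C1, the phenyl ring stays on N5, and C6 keeps its hydrogen. Comparing the two sides, two new bonds form: C8-C6 and N5-C1. The chlorine-bearing C8 is joined to the hydrogen-bearing C6, and the phenyl-bearing N5 to the ethyl-bearing C1. The step drawn here, read from left to right, is a 1,3-dipolar cycloaddition of a nitrile imine to an alkyne.

For the walk along the path we need two conventions. Here the level is B3LYP-D3(BJ)/def2-SVP in the gas phase, energies are told in electronic energy and a barrier is measured from the complex of the two partners, save where something else is named. By bond order is meant the Wiberg bond order in the IAO basis, by charge the IAO charge.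

How high is the barrier? The computed answer is a 6.4 kcal/mol barrier at B3LYP-D3(BJ)/def2-SVP in the gas phase, in electronic energy, above the complex of the two partners. Beside it stands a 9.4 kcal/mol barrier at ωB97M-V/def2-TZVP//B3LYP-D3(BJ)/def2-SVP in the gas phase, in electronic energy, above the complex of the two partners.

Where does the transition state lie? The transition state comes at 16% of the stretch of the path in which the bonds change.

How far have the bond changes come there? Judged by how far the bond changes have come at the transition state, 12% on average (under 40% early, over 60% late), the transition state is early; the per cent of the stretch says where it lies on the way, which is another measure.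

The path runs in one stage. Now look at the atoms C8 and C6, and at N5 and C1. 50% of the way along the stretch of the path in which the bonds change, the electronic energy at B3LYP-D3(BJ)/def2-SVP in the gas phase lies 15.1 kcal/mol below the complex of the two partners; C8-C6 measures 1.74 Å (bond order 0.84), N5-C1 measures 2.27 Å (0.49).

Do the two new bonds change together, or one after the other? Along the path N5-C1 lags behind C8-C6. In figures, C8-C6 is half changed at 41% of the stretch of the path in which the bonds change, and N5-C1 is half changed at 60% of that stretch.

Look once more at the pairs C8, C6 and N5, C1. 99% of the way along the stretch of the path in which the bonds change, the electronic energy at B3LYP-D3(BJ)/def2-SVP in the gas phase lies 83.6 kcal/mol below the complex of the two partners; C8-C6 measures 1.45 Å (bond order 1.24), N5-C1 measures 1.45 Å (1.15). At 99% of that stretch the path is not yet at its end: the energy there lies 22.6 kcal/mol above the minimum at the product end of the path. The step as a whole has a -106.2 kcal/mol reaction energy at B3LYP-D3(BJ)/def2-SVP in the gas phase, in electronic energy, between the minima at the two ends of the path.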